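`C[C@H:8]1[N:7]=[N:1][CH2:2][CH:6]=[C:3]1C1OCCO1>>C/[CH:8]=[C:3](\C1OCCO1)[CH:6]=[CH2:2].[N:7]#[N:1]`

`C[C@@H:8]1[N:7]=[N:1][CH2:2][CH:6]=[C:3]1Cl>>C/[CH:8]=[C:3](\Cl)[CH:6]=[CH2:2].[N:7]#[N:1]`

Read from left to right, both reactions drawn here are of one class: each is a retro-Diels-Alder loss of dinitrogen from a 3,6-dihydropyridazine to a diene.

The 1,3-dioxolan-2-yl member and the chloro member start from the same ring: six-membered, of four carbon atoms and two adjacent nitrogen atoms joined by a double bond, with a second double bond between two of the carbons. Its atoms run C8, N7, N1, C2, C6, C3 and back to C8; C8 carries a methyl group and one hydrogen, C2 is a methylene carbon, and C6 carries one hydrogen. In both reactions C8-N7 breaks and C2-N1 breaks. N1-N7 rises to a triple bond, and this unit leaves as dinitrogen. C8-C3 rises to a double bond, C6-C2 rises to a double bond, and C3-C6 drops to a single bond. The other product is an open-chain diene, its carbons in the sequence C2, C6, C3, C8, with the methyl group on C8. The one group that is changed stands on C3: the 1,3-dioxolan-2-yl member carries there a five-membered ring with two oxygen atoms, bonded through the carbon between them, and the chloro member carries a chlorine atom. C3 itself neither gains nor loses a neighbour; it stands next to C8, one of the two carbons that part from nitrogen, and C6 lies between it and C2, the other. The group stays on C3 in the diene.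

At 1.0 kcal/mol or less a gap counts as too close to call; a barrier means, for both members, the height above the reactant at its lowest located minimum; every barrier below is computed at B3LYP-D3(BJ)/def2-SVP in the gas phase; both kinds of energy rest on the geometries computed at B3LYP-D3(BJ)/def2-SVP, and the harmonic frequencies are computed there too; to get the zero-point-corrected energy, the harmonic vibrations' zero-point energy is added to the electronic energy.

In electronic energy one finds a barrier of 9.2 kcal/mol for the 1,3-dioxolan-2-yl member and of 8.3 kcal/mol for the chloro member; with 0.9 kcal/mol between the two, the barriers are too close to call.

In the zero-point-corrected energy, the 1,3-dioxolan-2-yl member has a barrier of 7.4 kcal/mol and the chloro member one of 6.3 kcal/mol; between the two lies a gap of 1.1 kcal/mol, the chloro member being the lower.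

Going from electronic energy to the zero-point-corrected energy, the barrier of the 1,3-dioxolan-2-yl member moves by -1.8 kcal/mol, that of the chloro member by -2.0 kcal/mol; with its sign, as the chloro member's barrier less the 1,3-dioxolan-2-yl member's, the gap reads -0.9 kcal/mol and then -1.1 kcal/mol: a move of 0.2 kcal/mol.

Over 315 counted pairs, made of 253 reactions of this class, the sizes of the moves have these medians: 1.8 kcal/mol for a barrier, 0.1 kcal/mol for a gap; for eight of ten gaps the move is 0.3 kcal/mol or less; of the 144 pairs whose gap is called in electronic energy, the order is kept in the zero-point-corrected energy by 131, turned round by none and too close to call for 13; this pair is one of those counted.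

With a further pair of the class in view, the gap in the zero-point-corrected energy is usually found within 0.3 kcal/mol of the gap in electronic energy; a barrier by itself moves by 1.8 kcal/mol in the median, at least twice as far as a gap (0.1 kcal/mol); these numbers are on the change of the kind of energy alone, not on how true the harmonic treatment is.

Here the gap moves by 0.2 kcal/mol and so lies within the 0.3 kcal/mol that eight of ten keep; too close to call in electronic energy, the pair's order is called in the zero-point-corrected energy: the chloro member has the lower barrier.

How often such an estimate holds was counted on some computed cases of the class; for further cases it may hold less often.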